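Both sides of this step hold the same molecule with the same bonds, and much of it simply rides along: the cyclopropane ring with its pairs of methyl groups, the benzene ring, and the sulfonamide group on that ring, opposite the nitrogen. Neither ring opens, and no atom changes partner.

`CC1(C(C1[C:6](=[O:4])[NH:3][c:1]1[cH:2]cc(S(=O)(=O)N)cc1)(C)C)C`

What happens here is a rotation about the bond from carbon to nitrogen in an N-aryl amide. The axle is C6-N3, the link between the carbonyl carbon and the amide nitrogen. On the carbon end sit O4 and the cyclopropane ring; on the nitrogen end sit hydrogen H3 and the aryl carbon C1, with C2 as a ring neighbour of C1. Keep your eye on the nitrogen end; those groups do the travelling, and the carbonyl side serves as our reference frame. Both geometries and energies were taken from OrbMol v2, which is a neural network potential.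

The drawing tells us what is attached to what, and little about the shape. Which of the groups on N3 lies on the side of O4 at each end of the step? How far round does the axle carry them, and where do they stand at the top? Does C6-N3 stretch while it turns, and does the carbonyl respond? Does N3 stay flat or fold? Does the aryl ring hold still on its own bond? And how large is the barrier, counted from either end?

Take the ends first. C1 and H3 trade places: C1 is on the side of O4 in the starting form, H3 in the final form. The torsions put figures on that swap. In the starting form the torsion O4-C6-N3-C1 is about 0°, at the top of the barrier -62°, in the final form about -170°. In the starting form the dihedral angle O4-C6-N3-H3 is about 175°, at the top of the barrier 73°, in the final form about 10°. Between the ends the groups pass through a distinctive arrangement. At the top of the barrier both groups on N3 lean toward O4, one on each face of the carbonyl plane.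

Now look at the axle and its carbonyl. C6-N3 goes from 1.38 Å through 1.46 Å at the top of the barrier to 1.39 Å. C6-O4 is 1.22 Å in the starting form, 1.20 Å at the top of the barrier and 1.22 Å in the final form. The nitrogen centre comes next. The total of the bond angles around N3 moves from 360° through about 345° at the top of the barrier to 360°. Look past the axle to the benzene ring. N3-C1 turns as well on the way, and at the top of the barrier the departure from flat about N3-C1 comes to about 30°; it is about 15° in the starting form and about 35° in the final form. The potential approximates ωB97M-V with def2-TZVPD.

With the shape in hand, the energies remain to be read. Values are gas-phase electronic energy, measured from the starting minimum. Going forward, the molecule crosses a 13.6 kcal/mol barrier. The path was traced from one starting conformer. Counted from the start, the final form is 2.2 kcal/mol higher, which leaves 11.4 kcal/mol for the reverse step. Only one of the two ways over the top was computed.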